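Here is the step on our board: `CCC[CH2:5][OH:4].c1cc(C[CH:3]=[O:8])co1>>CCC[CH:5]=[O:4].c1cc(C[CH2:3][OH:8])co1`. In the first molecule, C5 carries a propyl group, the hydroxyl oxygen O4 and the hydrogen H5, and O4 carries H4. In the second molecule, C3 is an aldehyde carbon bearing O8, and a methylene links it to a furan ring. Reading across the arrow, we see H5-C5 and O4-H4 break. On the other side, H5-C3 and H4-O8 form. C5-O4 rises to a double bond and C3-O8 drops to a single bond.

The step drawn here, read from left to right, is an uncatalysed transfer of two hydrogens from an alcohol to a carbonyl group.

What could we say from the drawing alone? The forecaster reasoned that the furanyl methylene would withdraw electrons somewhat more than the propyl group. It expected this to favour the alcohol form on the furan side slightly. The forecaster judged the swap of one primary alcohol and one primary aldehyde for another to be near-perfect, and that the products would lie a little below the reactants. The forecaster thought the carbonyl would be a poor hydride acceptor and the alcohol a weak hydride donor. It reasoned that a carbon-hydrogen bond and an oxygen-hydrogen bond would have to stretch at once. The forecaster expected a very demanding step, and that the coupled proton transfer would lower the cost only partly.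

How high is the saddle point? We fix our convention: unless the sentence names something else, read every energy as electronic energy at ωB97M-V/def2-TZVP on geometries from B3LYP-D3(BJ)/def2-SVP in the gas phase and every barrier as measured from the separated molecules. The calculation gives the step a barrier of 25.8 kcal/mol above the separated molecules, in electronic energy at ωB97M-V/def2-TZVP//B3LYP-D3(BJ)/def2-SVP in the gas phase. The blind forecast of 42.0 kcal/mol for the barrier in electronic energy above the separated molecules at ωB97M-V/def2-TZVP//B3LYP-D3(BJ)/def2-SVP in the gas phase was 16.2 kcal/mol too high.

Now we walk through the kinds of energy. Zero-point energy brings us to a barrier of 23.2 kcal/mol above the separated molecules, in electronic energy with zero-point energy at ωB97M-V/def2-TZVP//B3LYP-D3(BJ)/def2-SVP in the gas phase. Enthalpy comes next, with a barrier of 22.3 kcal/mol above the separated molecules, in enthalpy at ωB97M-V/def2-TZVP//B3LYP-D3(BJ)/def2-SVP in the gas phase. The harmonic treatment of free energy gives a barrier of 36.8 kcal/mol above the separated molecules, in free energy (harmonic, 1 atm) at ωB97M-V/def2-TZVP//B3LYP-D3(BJ)/def2-SVP in the gas phase.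

The treatment of low modes after Grimme gives each vibration an entropy between that of a harmonic oscillator and that of a free rotor, closer to the rotor the softer the vibration, and it leaves zero-point energy and enthalpy harmonic. With it we have a barrier of 37.3 kcal/mol above the separated molecules, in free energy (low modes after Grimme, 1 atm) at ωB97M-V/def2-TZVP//B3LYP-D3(BJ)/def2-SVP in the gas phase.

The standard state is our next thing to vary. The harmonic treatment now comes to a barrier of 34.9 kcal/mol above the separated molecules, in free energy (harmonic, 1 M) at ωB97M-V/def2-TZVP//B3LYP-D3(BJ)/def2-SVP in the gas phase. The Grimme treatment comes to a barrier of 35.4 kcal/mol above the separated molecules, in free energy (low modes after Grimme, 1 M) at ωB97M-V/def2-TZVP//B3LYP-D3(BJ)/def2-SVP in the gas phase.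

Every number so far starts from the separated molecules. The two partners also form a complex, and that gives us a second zero. From there we get a barrier of 32.9 kcal/mol above the complex of the two partners, in electronic energy at ωB97M-V/def2-TZVP//B3LYP-D3(BJ)/def2-SVP in the gas phase. How far apart do the two zeros lie? Counted from the complex of the two partners the barrier in electronic energy at B3LYP-D3(BJ)/def2-SVP in the gas phase is 11.1 kcal/mol higher than counted from the separated molecules. Keep basis-set superposition in mind: with a double-zeta basis, partners that sit close use each other's basis functions, so the complex and the saddle point both come out a few kcal/mol too low relative to the separated molecules.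

Now we turn to where the step leads. The smaller basis gives a reaction energy that comes to 0.5 kcal/mol between the minima at the two ends of the path, in electronic energy at B3LYP-D3(BJ)/def2-SVP in the gas phase. We then have a reaction energy that comes to -0.9 kcal/mol between the minima at the two ends of the path, in electronic energy at ωB97M-V/def2-TZVP//B3LYP-D3(BJ)/def2-SVP in the gas phase. We also have a reaction energy that comes to -2.8 kcal/mol between the separate, relaxed molecules of the two sides, in electronic energy at ωB97M-V/def2-TZVP//B3LYP-D3(BJ)/def2-SVP in the gas phase. The blind forecast of -1.0 kcal/mol for the reaction energy in electronic energy between the separate, relaxed molecules of the two sides at ωB97M-V/def2-TZVP//B3LYP-D3(BJ)/def2-SVP in the gas phase was 1.8 kcal/mol too high, which counts as a hit.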